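`Cc1cc([Si](C)(C)C)c[c:5]([N:3]=[N+:8]=[N-:4])[n:1]1`

How far apart do two kinds of calculation put the barrier of this step, and what do I allow for on a next one?

Start with the groups, as drawn. The pyridine ring carries an azide group on C5, the carbon next to the ring nitrogen N1. The other carbon next to N1 carries a methyl group, and a trimethylsilyl group stands on the ring carbon opposite N1. Here is the reaction: `Cc1cc([Si](C)(C)C)c[c:5]([N:3]=[N+:8]=[N-:4])[n:1]1>>Cc1cc([Si](C)(C)C)c[c:5]2[n:3][n:8][n:4][n:1]12`

As drawn, from left to right, this step is an azide-tetrazole ring closure.

Look along the azide chain. It runs from C5 through N3 and N8 to its end atom, N4. N8 carries a formal positive charge and N4 a formal negative charge. N1 is bonded to two ring carbons, C5 and the carbon with the methyl group. The new bond is N1-N4, which joins the ring nitrogen to the end of the chain. C5-N3, drawn single in the azide, gains double-bond character. The product has a new five-membered ring made of C5, N3, N8, N4 and N1, and this ring shares C5 and N1 with the six-membered ring. N1 now bears a third bond, the one to N4, and the product as drawn has no formal charges.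

Both barriers are electronic energies in the gas phase, counted from the reactant at its lowest located minimum, on geometries from B3LYP-D3(BJ)/def2-SVP. From M06-2X/def2-TZVP to ωB97M-V/def2-TZVP this step's barrier goes from 22.6 kcal/mol to 19.2 kcal/mol: by -3.4 kcal/mol. Eight of ten of the 430 steps of its class computed alike show a move between -3.6 kcal/mol and -2.9 kcal/mol, with a median of -3.4 kcal/mol: this step lies inside that span. For a next step computed alike expect the barrier at ωB97M-V/def2-TZVP within 0.5 kcal/mol of its barrier at M06-2X/def2-TZVP plus the class's median: among the steps counted the allowance covered eight of ten or more. If nothing is added, this step's barrier at M06-2X/def2-TZVP is 3.4 kcal/mol off the one at ωB97M-V/def2-TZVP; the median puts the sum at 19.2 kcal/mol, a distance of 0.0 kcal/mol: within the allowance. This step is not among the 430 steps counted.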